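`F/[CH:8]=[CH:9]/[CH:3]=[CH2:1].C[C:4](C)=[CH:6]C=O`

Two bonds have to form, C1-C6 and C8-C4, in `F/[CH:8]=[CH:9]/[CH:3]=[CH2:1].C[C:4](C)=[CH:6]C=O>>C[C:4]1(C)[C@H:8](F)[CH:9]=[CH:3][CH2:1][C@@H:6]1C=O`. C1 and C8 are the two ends of the four-carbon chain of `[CH2:1]=[CH:3]/[CH:9]=[CH:8]/F`. Fluorine is attached to C8. C4 and C6 are the two carbons of the double bond in `C[C:4](C)=[CH:6]C=O`. C4 carries two methyl groups, and C6 carries the formyl group. C1-C3 drops to a single bond. C9-C8 drops to a single bond, and so does C6-C4. C3-C9 rises to a double bond. The two new bonds close a ring of six atoms. In the calculation the transition state is endo, with the formyl group s-cis to the reacting C6-C4 double bond.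

As drawn, from left to right, this step is a Diels-Alder reaction.

So I have one saddle point to place. How high is it? In which kind of energy? Counted from where? I take these one at a time.

I fix my terms now: unless the sentence names something else, read every energy as electronic energy at ωB97M-V/def2-TZVP on geometries from B3LYP-D3(BJ)/def2-SVP in the gas phase and every barrier as measured from the separated molecules. I start with the bare electronic energy. The calculation gives a barrier of 20.7 kcal/mol in electronic energy above the separated molecules at ωB97M-V/def2-TZVP//B3LYP-D3(BJ)/def2-SVP in the gas phase.

Now I walk through the kinds of energy. Zero-point energy is the vibrational energy that a molecule retains in its lowest vibrational state. Including it, I get a barrier of 22.9 kcal/mol in electronic energy with zero-point energy above the separated molecules at ωB97M-V/def2-TZVP//B3LYP-D3(BJ)/def2-SVP in the gas phase. Next I write down a barrier of 21.6 kcal/mol in enthalpy above the separated molecules at ωB97M-V/def2-TZVP//B3LYP-D3(BJ)/def2-SVP in the gas phase. Then comes free energy, with every mode harmonic. I note a barrier of 37.0 kcal/mol in free energy (harmonic, 1 atm) above the separated molecules at ωB97M-V/def2-TZVP//B3LYP-D3(BJ)/def2-SVP in the gas phase. Low modes can go after Grimme instead. That step gives a barrier of 37.3 kcal/mol in free energy (low modes after Grimme, 1 atm) above the separated molecules at ωB97M-V/def2-TZVP//B3LYP-D3(BJ)/def2-SVP in the gas phase. Now the standard state, harmonic modes taken up again. I note a barrier of 35.1 kcal/mol in free energy (harmonic, 1 M) above the separated molecules at ωB97M-V/def2-TZVP//B3LYP-D3(BJ)/def2-SVP in the gas phase. With the Grimme treatment I note a barrier of 35.4 kcal/mol in free energy (low modes after Grimme, 1 M) above the separated molecules at ωB97M-V/def2-TZVP//B3LYP-D3(BJ)/def2-SVP in the gas phase.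

That settles the kinds of energy. Now I move the zero. The two partners can also start from the complex they form. From that complex I read a barrier of 23.5 kcal/mol in electronic energy above the complex of the two partners at ωB97M-V/def2-TZVP//B3LYP-D3(BJ)/def2-SVP in the gas phase. The free-energy count from the same complex gives a barrier of 28.9 kcal/mol in free energy (harmonic, 1 atm) above the complex of the two partners at ωB97M-V/def2-TZVP//B3LYP-D3(BJ)/def2-SVP in the gas phase.

How far apart do the two zeros lie? Counted from the complex of the two partners the barrier in electronic energy at B3LYP-D3(BJ)/def2-SVP in the gas phase is 4.1 kcal/mol higher than counted from the separated molecules. Keep basis-set superposition in mind: with a double-zeta basis, partners that sit close use each other's basis functions, so the complex and the saddle point both come out a few kcal/mol too low relative to the separated molecules.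

Where does the step lead? The step shows a -35.5 kcal/mol reaction energy in electronic energy between the minima at the two ends of the path at B3LYP-D3(BJ)/def2-SVP in the gas phase. The step also has a -41.2 kcal/mol reaction energy in electronic energy between the minima at the two ends of the path at ωB97M-V/def2-TZVP//B3LYP-D3(BJ)/def2-SVP in the gas phase.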